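`CC(C)/[CH:2]=[S+:9]/[O-:8].CO[C:5](C)=[CH2:3]`

If the oxygen on C5 moves one carbon out, what becomes of the barrier for this ring closure, and what differs at its transition state? Drawing of the methoxy member: `CC(C)/[CH:2]=[S+:9]/[O-:8].CO[C:5](C)=[CH2:3]>>CO[C@@:5]1(C)[C@H:2](C(C)C)[S:9][O:8][CH2:3]1`. The dipole is `CC(C)/[CH:2]=[S+:9]/[O-:8]`, with an isopropyl group on C2 and S9 between C2 and O8. The alkene is `[CH2:3]=[C:5](C)OC`: C3 is the methylene end, and C5 carries a methyl and the methoxy group. The second member keeps that dipole and takes `[CH2:3]=[C:5](C)COC`, giving `COC[C@@:5]1(C)[CH2:3][O:8][S:9][C@@H:2]1C(C)C`. Two bonds form in each, C2-C5 and O8-C3, and the new ring holds five atoms: C2, S9, O8, C3 and C5. The varied group stands on C5, an atom that gains a bond. In the methoxy member its oxygen is bonded straight to C5; in the methoxymethyl member a methylene stands between C5 and that oxygen. C3, the other alkene carbon, is next door to the change.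

Two things are open. How high does each barrier come out? And which of the new bonds answers to the change, the one on C5 or the one on C3?

What follows is electronic energy at ωB97M-V/def2-TZVP on geometries from B3LYP-D3(BJ)/def2-SVP in the gas phase, with each barrier counted from the separated molecules, wherever nothing else is named. In the calculation, from the methoxy member to the methoxymethyl member the barrier in electronic energy above the separated molecules at ωB97M-V/def2-TZVP//B3LYP-D3(BJ)/def2-SVP in the gas phase goes down by 7.7 kcal/mol, from 29.9 kcal/mol to 22.2 kcal/mol.

Now the two transition states. Charges are IAO charges and bond orders are Wiberg bond orders in the IAO basis, at B3LYP-D3(BJ)/def2-SVP. Both are endo, with the reacting atoms in a ring of five. Endo and exo go by the alkene's methyl group here, and not by the group that is varied. Take C2-C5 as the bond made at the changed carbon: C2-C5 at the transition state of the methoxy member, 2.23 Å, is shorter than that bond at the transition state of the methoxymethyl member, 2.29 Å. Then O8-C3, on the methylene end: the two members are about the same in the O8-C3 distance, the charge on C2 and the charge on O8, all at the transition state. How evenly do C2-C5 and O8-C3 come on in each member? At the transition state of the methoxy member, O8-C3 and C2-C5 are about equally far along, and O8-C3 and C2-C5 are about equally far along at the transition state of the methoxymethyl member. Where does each saddle point lie on the path? The transition state of the methoxy member is central, while the transition state of the methoxymethyl member is early. The step ends at the ring, and the reaction energy in electronic energy between the separate, relaxed molecules of the two sides at ωB97M-V/def2-TZVP//B3LYP-D3(BJ)/def2-SVP in the gas phase for the methoxymethyl member, -33.7 kcal/mol, is lower than that for the methoxy member, -26.6 kcal/mol.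

Charges on the two alkene carbons remain. At C5, the charge on C5 at the transition state of the methoxy member, 0.17 e, is more positive than that at the transition state of the methoxymethyl member, -0.03 e. At C3, the charge on C3 at the transition state of the methoxy member, -0.23 e, is more negative than that at the transition state of the methoxymethyl member, -0.18 e. Does the charge on C3 go along with the barrier here?

In this pair the lower barrier in electronic energy above the separated molecules at ωB97M-V/def2-TZVP//B3LYP-D3(BJ)/def2-SVP in the gas phase goes with the less negative charge on C3 at the transition state.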